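In `CC[N+:8](=[CH2:2])[C-:3](C#N)[C:4](CC#N)=[O:1]>>CC[N:8]1[CH2:2][O:1][C:4](CC#N)=[C:3]1C#N`, a cyano group sits on C3, a cyanomethyl group on C4 and an ethyl group on N8, while C2 is a methylene end and O1 is the oxygen of the carbonyl group at C4.

As drawn, from left to right, this step is a ring closure of an acyl azomethine ylide to a 4-oxazoline.

What is each molecule? The reactant `[CH2:2]=[N+:8](CC)[C-:3](C#N)[C:4](=[O:1])CC#N` is an open chain, neutral overall, with a formal plus charge on N8 and a formal minus charge on C3. The product `CCN1COC(CC#N)=C1C#N` is also neutral, and it carries no formal charge on any atom. It holds one ring of five atoms. One molecule stands on the left of the arrow and one on the right.

Which bond is new on the product side? C2-O1 forms, joining the methylene end of the chain to the carbonyl oxygen, and this bond closes the ring.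

Which bonds are gone? No connection between two atoms is lost as drawn. What disappears is a double bond at each of two places: N8-C2 drops to a single bond, and C4-O1 drops to a single bond.

Where does a double bond appear? C3-C4, drawn single on the left, rises to a double bond on the right. It is the one double bond of the ring, and O1 now has two carbon neighbours, C2 and C4.

Energies, geometries and harmonic frequencies alike come from B3LYP-D3(BJ)/def2-SVP, gas phase; the class is one in which one molecule becomes another; the two reaction energies told here are taken between the reactant and the product, each at its lowest located minimum, as the product side's energy less the reactant side's; 298.15 K, every species an ideal gas at 1 atm; the entropy term means minus the temperature times the entropy of the product side less that of the reactant side, so lost entropy shows as a plus.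

This step's reaction energy is 0.0 kcal/mol in electronic energy and 1.4 kcal/mol in free energy: a correction of +1.4 kcal/mol.

+0.8 kcal/mol is the entropy term by itself: with the count of molecules unchanged, translation carries over and rotation nearly so; zero-point energy and thermal enthalpy account for the other +0.6 kcal/mol of the correction.

Taking every class together, over 17,607 computed steps in which one molecule becomes another, none larger than 26 non-hydrogen atoms, the middle one of the corrections is +0.1 kcal/mol; four in five stay between -1.6 kcal/mol and +3.1 kcal/mol; for a step whose class is not counted, that gives the rule by the count of molecules: the electronic reaction energy as it stands, margin 3.0 kcal/mol.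

Counting this class alone, 55 steps give a median correction of +1.3 kcal/mol, four in five between +0.8 kcal/mol and +1.8 kcal/mol; this step's own correction lies inside that range.

The reaction energy in free energy of a further step of this class is estimated as its electronic reaction energy plus 1.3 kcal/mol, the margin being 0.5 kcal/mol, and at least four in five of the counted corrections lie that near the median; the two margins come from how far the corrections scatter; the error of the level itself is in neither.

Worked on this step, the rule by the count of molecules keeps 0.0 kcal/mol; the calculation has 1.4 kcal/mol; the two lie 1.4 kcal/mol apart, inside the count's margin of 3.0 kcal/mol.

The class's rule, worked likewise: 0.0 kcal/mol plus 1.3 kcal/mol gives 1.3 kcal/mol, and that lies 0.1 kcal/mol from the computed 1.4 kcal/mol, inside the class's margin of 0.5 kcal/mol; on this step the class's rule is the closer of the two. This step's electronic reaction energy is better taken from ωB97M-V/def2-TZVP, which on the same geometries gives -5.9 kcal/mol. In free energy that makes -4.5 kcal/mol, which is downhill, not uphill.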